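`Brc1c[cH:3][cH:1][cH:10][c:9]1[O:7][CH2:2][CH:5]=[CH2:6]`

Let us start at the board with the bonds. C10-C6 forms and O7-C2 breaks. That is the whole of the making and breaking in `Brc1c[cH:3][cH:1][cH:10][c:9]1[O:7][CH2:2][CH:5]=[CH2:6]>>BrC1=C[CH:3]=[CH:1][C@H:10]([CH2:6][CH:5]=[CH2:2])[C:9]1=[O:7]`. The allyl group leaves the oxygen at C2 and arrives on the ring carbon C10 through its other end, C6.

Now we read the rest off the two drawings. In `Brc1c[cH:3][cH:1][cH:10][c:9]1[O:7][CH2:2][CH:5]=[CH2:6]` the oxygen O7 is tied to the ring carbon C9 by a single bond, and C5-C6 is the double bond of the allyl group. In `BrC1=C[CH:3]=[CH:1][C@H:10]([CH2:6][CH:5]=[CH2:2])[C:9]1=[O:7]` C9-O7 rises to a double bond, and we have a ketone. C2-C5 rises to a double bond, while C5-C6 drops to a single bond. The allyl group is turned end for end. C10 now carries a hydrogen and the new carbon substituent, and it has four single bonds. The bromine stays on the ring carbon next to C9, on the side away from C10, and takes no part in the bond changes.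

At the saddle point six of the labelled atoms, C10, C9, O7, C2, C5 and C6, make up a ring, and the calculation finds it in a boat shape. The bond C1-C3 lies outside that ring.

What is open, then? How high is the barrier for this step? What does the loss of the benzene ring cost between the two sides? And how do both numbers differ when the same structures are handed to other levels?

Here we need a convention: energies are given in electronic energy at B3LYP-D3(BJ)/def2-SVP in the gas phase, unless something else is named, and a barrier is counted from the reactant at its lowest located minimum. For the climb to the saddle point we get a barrier of 36.3 kcal/mol in electronic energy above the reactant at its lowest located minimum at B3LYP-D3(BJ)/def2-SVP in the gas phase. Across the step we find a 10.8 kcal/mol reaction energy in electronic energy between the separate, relaxed molecules of the two sides at B3LYP-D3(BJ)/def2-SVP in the gas phase.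

Now we go down the board, one name after another. Single points yield a barrier of 38.5 kcal/mol in electronic energy above the reactant at its lowest located minimum at B3LYP/6-31G(d)//B3LYP-D3(BJ)/def2-SVP in the gas phase. Set against B3LYP-D3(BJ)/def2-SVP, B3LYP/6-31G(d)//B3LYP-D3(BJ)/def2-SVP raises the barrier, counted from the reactant at its lowest located minimum, by 2.2 kcal/mol, both in electronic energy in the gas phase. Next on the board stands a barrier of 34.1 kcal/mol in electronic energy above the reactant at its lowest located minimum at B3LYP-D3(BJ)/def2-TZVP//B3LYP-D3(BJ)/def2-SVP in the gas phase. Set against B3LYP-D3(BJ)/def2-SVP, B3LYP-D3(BJ)/def2-TZVP//B3LYP-D3(BJ)/def2-SVP lowers the barrier, counted from the reactant at its lowest located minimum, by 2.2 kcal/mol, both in electronic energy in the gas phase. The two sides are then separated by a 10.0 kcal/mol reaction energy in electronic energy between the separate, relaxed molecules of the two sides at B3LYP-D3(BJ)/def2-TZVP//B3LYP-D3(BJ)/def2-SVP in the gas phase.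

Now a different name. We write down a barrier of 45.0 kcal/mol in electronic energy above the reactant at its lowest located minimum at M06-2X/def2-TZVP//B3LYP-D3(BJ)/def2-SVP in the gas phase, and beside it a 12.8 kcal/mol reaction energy in electronic energy between the separate, relaxed molecules of the two sides at M06-2X/def2-TZVP//B3LYP-D3(BJ)/def2-SVP in the gas phase. Set against B3LYP-D3(BJ)/def2-SVP, M06-2X/def2-TZVP//B3LYP-D3(BJ)/def2-SVP raises the barrier, counted from the reactant at its lowest located minimum, by 8.7 kcal/mol, both in electronic energy in the gas phase.

One name remains, with a barrier of 43.0 kcal/mol in electronic energy above the reactant at its lowest located minimum at ωB97X-D/def2-TZVP//B3LYP-D3(BJ)/def2-SVP in the gas phase. Set against B3LYP-D3(BJ)/def2-SVP, ωB97X-D/def2-TZVP//B3LYP-D3(BJ)/def2-SVP raises the barrier, counted from the reactant at its lowest located minimum, by 6.7 kcal/mol, both in electronic energy in the gas phase.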